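Let's put the step on the board and read it slowly: `Clc1ccccc1[N:9]=[N+:6]=[N-:3].c1coc([C:7]#[CH:2])n1>>Clc1ccccc1-[n:9]1[n:6][n:3][c:7](-c2ncco2)[cH:2]1`.

On the left we have a chain of three nitrogens, N9, N6 and N3, with a formal plus charge on N6 and a formal minus charge on N3. N9 carries a benzene ring, and that ring has a chlorine on the carbon next to the one bonded to N9. N3 carries nothing further. On the other partner we look at the two ends of a triple bond. C2 carries only a hydrogen, while C7 carries an oxazole ring, joined through the carbon between its oxygen and its nitrogen.

The step drawn here, read from left to right, is a 1,3-dipolar cycloaddition of an azide to an alkyne.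

Reading across the arrow, we find two new bonds, N9-C2 and N3-C7, and in the product they close a five-membered ring that also contains N6. The saddle point and the minima on both sides were optimised at B3LYP-D3(BJ)/def2-SVP, and at that saddle point the reacting atoms form a ring of five atoms. Two further levels come in as single points on those same structures. So let's ask two things. What does each of these two levels do to the barrier? And how high is the barrier at each level?

One line goes at the top of the board: the setting, unless another is named: electronic energy, B3LYP-D3(BJ)/def2-SVP, the gas phase, with a barrier measured from the separated molecules.

We take the shifts one level at a time. Going from B3LYP-D3(BJ)/def2-SVP to B3LYP/6-31G(d)//B3LYP-D3(BJ)/def2-SVP, in electronic energy in the gas phase, raises the barrier, counted from the separated molecules, by 4.0 kcal/mol. Next on the board, going from B3LYP-D3(BJ)/def2-SVP to M06-2X/6-31G(d)//B3LYP-D3(BJ)/def2-SVP, in electronic energy in the gas phase, raises the barrier, counted from the separated molecules, by 3.0 kcal/mol.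

Now we can write down the barriers themselves: one set of structures, the saddle point and the minima on both sides as optimised at B3LYP-D3(BJ)/def2-SVP, gives a barrier in electronic energy above the separated molecules in the gas phase of 13.1 kcal/mol at B3LYP-D3(BJ)/def2-SVP, 17.1 kcal/mol at B3LYP/6-31G(d) and 16.1 kcal/mol at M06-2X/6-31G(d).

That leaves the two ends of the arrow, with the separated partners on one side and the product `Clc1ccccc1-n1cc(-c2ncco2)nn1` on the other. What energy separates them at each level? The step as a whole comes out with a reaction energy of -74.4 kcal/mol at B3LYP-D3(BJ)/def2-SVP in the gas phase, in electronic energy, between the separate, relaxed molecules of the two sides. Beside that entry we write a reaction energy of -70.5 kcal/mol at B3LYP/6-31G(d)//B3LYP-D3(BJ)/def2-SVP in the gas phase, in electronic energy, between the separate, relaxed molecules of the two sides. The final entry on our board is a reaction energy of -80.5 kcal/mol at M06-2X/6-31G(d)//B3LYP-D3(BJ)/def2-SVP in the gas phase, in electronic energy, between the separate, relaxed molecules of the two sides. Outside that comparison, ωB97M-V/def2-TZVP, which benchmarks usually find more accurate, gives this step a barrier of 17.5 kcal/mol and a reaction energy of -76.9 kcal/mol on the same geometries.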